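`CO[C:8](=[CH2:9])/[CH:7]=[CH:4]/CCC/[CH:2]=[CH:1]/C(F)(F)F`

A methoxy group sits on C8, next to the methylene end C9. A trifluoromethyl group sits on C1, next to C2. A chain of three methylene groups links C4 to C2. The reaction as drawn is `CO[C:8](=[CH2:9])/[CH:7]=[CH:4]/CCC/[CH:2]=[CH:1]/C(F)(F)F>>CO[C:8]1=[CH:7][C@@H:4]2CCC[C@H:2]2[C@H:1](C(F)(F)F)[CH2:9]1`. The step drawn here, read from left to right, is an intramolecular Diels-Alder reaction.

Which bonds change? C9-C1 and C4-C2 form in the same step. C8-C7 rises to a double bond, while C9-C8, C7-C4 and C1-C2 each drop to a single bond. The drawn product holds a six-membered ring fused to a five-membered ring.

How high should the climb be? From the structures, the forecaster reasoned that the methoxy group would raise the donor character of the diene. It reasoned that the trifluoromethyl group would pull electron density from the dienophile. The forecaster thought that the tether would remove much of the entropic cost. The forecaster assumed that the short linker would force a twisted diene. The forecaster concluded that polarized, asynchronous bond formation should keep the barrier down.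

How far downhill should the step run? The forecaster argued that trading two pi bonds for two sigma bonds should make the step strongly downhill. It thought that the enol ether should keep its conjugation with the oxygen lone pair. The forecaster judged that the fused rings should cost little.

What does the calculation say about the climb? As for the conventions, the level is ωB97M-V/def2-TZVP//B3LYP-D3(BJ)/def2-SVP in the gas phase and the energies are given in electronic energy, unless something else is named; a barrier is counted from the reactant at its lowest located minimum. The saddle point has a barrier in electronic energy above the reactant at its lowest located minimum at ωB97M-V/def2-TZVP//B3LYP-D3(BJ)/def2-SVP in the gas phase that comes to 28.9 kcal/mol. The blind forecast of 22.0 kcal/mol for the barrier in electronic energy above the reactant at its lowest located minimum at ωB97M-V/def2-TZVP//B3LYP-D3(BJ)/def2-SVP in the gas phase was 6.9 kcal/mol too low.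

What happens to that figure from one kind of energy to the next? First comes a barrier in electronic energy with zero-point energy above the reactant at its lowest located minimum at ωB97M-V/def2-TZVP//B3LYP-D3(BJ)/def2-SVP in the gas phase that comes to 29.7 kcal/mol. Next stands a barrier in enthalpy above the reactant at its lowest located minimum at ωB97M-V/def2-TZVP//B3LYP-D3(BJ)/def2-SVP in the gas phase that comes to 28.3 kcal/mol. Then comes a barrier in free energy (harmonic, 1 atm) above the reactant at its lowest located minimum at ωB97M-V/def2-TZVP//B3LYP-D3(BJ)/def2-SVP in the gas phase that comes to 34.0 kcal/mol. A further treatment gives a barrier in free energy (low modes after Grimme, 1 atm) above the reactant at its lowest located minimum at ωB97M-V/def2-TZVP//B3LYP-D3(BJ)/def2-SVP in the gas phase that comes to 32.2 kcal/mol.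

The standard state of a free energy names the reference pressure or concentration at which each species is counted. One route reaches a barrier in free energy (harmonic, 1 M) above the reactant at its lowest located minimum at ωB97M-V/def2-TZVP//B3LYP-D3(BJ)/def2-SVP in the gas phase that comes to 34.0 kcal/mol. The other reaches a barrier in free energy (low modes after Grimme, 1 M) above the reactant at its lowest located minimum at ωB97M-V/def2-TZVP//B3LYP-D3(BJ)/def2-SVP in the gas phase that comes to 32.2 kcal/mol.

From which point is the climb counted? So far the count has begun at the reactant at its lowest located minimum. A second starting point yields a barrier in electronic energy above the minimum at the reactant end of the path at ωB97M-V/def2-TZVP//B3LYP-D3(BJ)/def2-SVP in the gas phase that comes to 25.5 kcal/mol.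

Where does the step lead? The path ends with a reaction energy in electronic energy between the minima at the two ends of the path at ωB97M-V/def2-TZVP//B3LYP-D3(BJ)/def2-SVP in the gas phase that comes to -33.1 kcal/mol. The path also shows a reaction energy in electronic energy between the minima at the two ends of the path at B3LYP-D3(BJ)/def2-SVP in the gas phase that comes to -29.8 kcal/mol. The step has a reaction energy in electronic energy between the separate, relaxed molecules of the two sides at ωB97M-V/def2-TZVP//B3LYP-D3(BJ)/def2-SVP in the gas phase that comes to -38.0 kcal/mol. The blind forecast of -36.0 kcal/mol for the reaction energy in electronic energy between the separate, relaxed molecules of the two sides at ωB97M-V/def2-TZVP//B3LYP-D3(BJ)/def2-SVP in the gas phase was 2.0 kcal/mol too high, which counts as a hit.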